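At the reactant end of the path stands one molecule, `C[S@](=O)[CH2:1][CH2:9][O:3][C:8](C)=[O:4]`. A sulfinyl group carrying a methyl group is attached to C1. C1 bears H1 and is joined to the methylene carbon C9. C9 is bound to O3, the single-bonded oxygen of an acetate group, and O3 is bound to the carbonyl carbon C8, whose double-bonded oxygen is O4.

The products are acetic acid, `C[C:8]([OH:4])=[O:3]`, and the vinyl sulfoxide `C[S@](=O)[CH:1]=[CH2:9]`. Reading the two sides against each other gives the list of changes. H1-C1 breaks. H1-O4 forms. C9-O3 breaks. C1-C9 rises to a double bond. Within the acetate the two oxygens swap roles: O3-C8 rises to a double bond and C8-O4 drops to a single bond. The reacting atoms are C1, H1, O4, C8, O3 and C9, and at the transition state they form a ring of six atoms.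

Three questions are open. Where on the path does the transition state lie? How far has each of the three bonds that form or break come when it is reached? How high is the barrier?

Two conventions are needed to follow the path. For the bonds, by bond order is meant the Wiberg bond order in the IAO basis, by charge the IAO charge. For the energies, the level is B3LYP-D3(BJ)/def2-SVP in the gas phase and the energies are given in electronic energy, unless something else is named; a barrier is counted from the minimum at the reactant end of the path.

The place to begin is the start of the stretch, with an eye on the distance from H1 to the carbonyl oxygen O4 and on the two bonds that are to break. In the calculation, 3% into the stretch of the path in which the bonds change, the electronic energy at B3LYP-D3(BJ)/def2-SVP in the gas phase stands at 15.2 kcal/mol above the minimum at the reactant end of the path; H1-O4 is 1.77 Å long (bond order 0.05), H1-C1 is 1.09 Å long (0.87), C9-O3 is 1.51 Å long (0.89).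

Does the path then pass through an intermediate on its way to the products? According to the computed profile, the path has a single stage.

Where does the top of this profile lie? Along the computed path, the transition state comes at 44% of the stretch of the path in which the bonds change. Measured on the bonds themselves, judged by how far the bond changes have come, the transition state is central.

Do the hydrogen transfer and the departure of the acetate oxygen stand at the same point there? For the two bonds to the hydrogen, H1-C1 and H1-O4 are about equally far along at the transition state. Set against the carbon-oxygen bond, H1-O4 is further along than C9-O3 at the transition state, and at the transition state, C9-O3 is less advanced than H1-C1.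

How high is the top? The path's own level yields a barrier in electronic energy above the minimum at the reactant end of the path at B3LYP-D3(BJ)/def2-SVP in the gas phase that comes to 45.1 kcal/mol. A single-point energy on the same geometries yields a barrier in electronic energy above the minimum at the reactant end of the path at ωB97M-V/def2-TZVP//B3LYP-D3(BJ)/def2-SVP in the gas phase that comes to 48.0 kcal/mol.

What remains is the product side. There the things to look at are the distance of H1 from C1, the length of the new bond to O4, and the gap between C9 and O3. On that side of the path, 72% into the stretch of the path in which the bonds change, the electronic energy at B3LYP-D3(BJ)/def2-SVP in the gas phase stands at 35.1 kcal/mol above the minimum at the reactant end of the path; H1-O4 is 0.99 Å long (bond order 0.75), H1-C1 is 1.83 Å long (0.08), C9-O3 is 2.03 Å long (0.18).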